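The azide `N#Cc1ccc([N:2]=[N+:5]=[N-:3])cc1` carries a para-cyanophenyl ring on N2, while N3 is its bare terminal nitrogen and N5 stands between them. As drawn, N5 bears the positive formal charge and N3 the negative one. The alkene `CO[C:7](C)=[CH2:8]` has a methoxy group and a methyl group on C7, and C8 is a bare methylene end. Each path forms two bonds, one from each alkene carbon to one end of the azide, and N2, N5, N3, C7 and C8 end up in one ring. The two ends can meet in two ways. On the path named substituted carbon at terminal nitrogen, N2-C8 and N3-C7 form: `N#Cc1ccc([N:2]=[N+:5]=[N-:3])cc1.CO[C:7](C)=[CH2:8]>>CO[C@@:7]1(C)[N:3]=[N:5][N:2](c2ccc(C#N)cc2)[CH2:8]1`. On the path named substituted carbon at substituted nitrogen, N2-C7 and N3-C8 form: `N#Cc1ccc([N:2]=[N+:5]=[N-:3])cc1.CO[C:7](C)=[CH2:8]>>CO[C@:7]1(C)[N:2](c2ccc(C#N)cc2)[N:5]=[N:3][CH2:8]1`. On both, C7-C8 drops to a single bond and N2-N5 drops to a single bond.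

The forecaster reasoned that the methoxy group on C7 would push electron density into the double bond and make C8 the nucleophilic end. The forecaster reasoned that the cyanophenyl group would lower the empty orbital of the azide, with the filled orbital of the alkene as its partner. In that empty orbital the largest share was expected on N3, and N2 was expected to act as the donor end. The best matched transition state would then join C8 to N3 and C7 to N2, with the oxygen lone pair expected to steady the positive charge developing on C7. The other pairing was thought to mismatch the orbitals and to leave the developing charges less well stabilized. The forecaster expected that the substituted carbon at substituted nitrogen path would have the lower barrier and expected that a definite gap would separate the two.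

The setting, unless another is named: electronic energy, ωB97M-V/def2-TZVP//B3LYP-D3(BJ)/def2-SVP, the gas phase, with a barrier measured from the separated molecules. The blind forecast that the substituted carbon at substituted nitrogen path would have the lower barrier holds: the barrier in electronic energy above the separated molecules at ωB97M-V/def2-TZVP//B3LYP-D3(BJ)/def2-SVP in the gas phase on the substituted carbon at substituted nitrogen path, 18.3 kcal/mol, is lower than that on the substituted carbon at terminal nitrogen path, 26.3 kcal/mol. On the size of the separation, the blind forecast of 4.0 kcal/mol for the gap by which the substituted carbon at substituted nitrogen path would lie below the other, both barriers taken in electronic energy above the separated molecules at ωB97M-V/def2-TZVP//B3LYP-D3(BJ)/def2-SVP in the gas phase, came out 4.0 kcal/mol too small.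

Each transition state holds the reacting atoms in a ring of five atoms. By bond order is meant the Wiberg bond order in the IAO basis, at B3LYP-D3(BJ)/def2-SVP. The optimised structure of one path has N2-C8 at 2.15 Å and N3-C7 at 2.18 Å at the transition state of the substituted carbon at terminal nitrogen path. N2-C8 has covered 34% of the way to its product bond order, and N3-C7 has covered 34% of the way to its product bond order. The rival saddle point has N2-C7 at 2.35 Å and N3-C8 at 2.03 Å at the transition state of the substituted carbon at substituted nitrogen path. N2-C7 has covered 21% of the way to its product bond order, and N3-C8 has covered 44% of the way to its product bond order.

Setting the two paths side by side, the barrier in electronic energy above the separated molecules at ωB97M-V/def2-TZVP//B3LYP-D3(BJ)/def2-SVP in the gas phase of the substituted carbon at terminal nitrogen path lies 8.0 kcal/mol above that of the substituted carbon at substituted nitrogen path. The substituted carbon at substituted nitrogen path is favoured over the substituted carbon at terminal nitrogen path, of the paths computed.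

What separates the two saddle points in shape? N3-C8 at the transition state of the substituted carbon at substituted nitrogen path, 2.03 Å, is shorter than N2-C7, 2.35 Å, and N3-C8 is further along than N2-C7 at the transition state of the substituted carbon at substituted nitrogen path. As for the position along the reaction coordinate, the transition state is early in both paths. Turning to the two ring products, the reaction energy in electronic energy between the separate, relaxed molecules of the two sides at ωB97M-V/def2-TZVP//B3LYP-D3(BJ)/def2-SVP in the gas phase on the substituted carbon at substituted nitrogen path, -30.9 kcal/mol, is lower than that on the substituted carbon at terminal nitrogen path, -29.0 kcal/mol. The same two saddle points carry one further comparison: the barrier in electronic energy above the separated molecules at B3LYP-D3(BJ)/def2-SVP in the gas phase on the substituted carbon at terminal nitrogen path, 19.0 kcal/mol, is higher than that on the substituted carbon at substituted nitrogen path, 10.7 kcal/mol.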